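`COC[CH2:3][O:6][CH2:7][CH3:5]`

Six atoms make up the ring in which every bond of this step changes: H5, C5, C7, O6, C3 and H3 are the reacting atoms that close to a six-membered ring at the saddle point. The reactant is the diether `CCOCCOC`, written with labels as `COC[CH2:3][O:6][CH2:7][CH3:5]`. Its ethyl group is C7 and C5, with C7 bonded to O6 and H5 one of the hydrogens on the terminal carbon C5. On the other side of O6 stands the methylene carbon C3, which carries H3 and is joined to the methoxymethyl remainder of the chain.

The products tell what has to happen in that ring. Ethene `[CH2:5]=[CH2:7]` leaves, so C7-O6 breaks and C5-H5 breaks, while C5-C7 rises to a double bond. Dihydrogen `[H][H]` leaves as well, so C3-H3 breaks and H5-H3 forms. What remains is the aldehyde `COC[CH:3]=[O:6]`, in which O6-C3 rises to a double bond. Three bonds are broken, one is made, and two single bonds become double bonds; one molecule becomes three.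

A step of this kind raises questions that the drawn structures leave open. How high does the saddle point lie above the reactant? How far does that height move when the same stationary points are evaluated at another level? Does the reaction energy move with the level as well?

A convention is needed before any energy is quoted: the level is B3LYP-D3(BJ)/def2-SVP in the gas phase and the energies are given in electronic energy, unless something else is named; a barrier is counted from the minimum at the reactant end of the path. The saddle point and the two minima that flank it were optimised at that level only, and every other level enters as a single point on those structures.

For the barrier, the calculation gives the following account: on the geometries optimised at B3LYP-D3(BJ)/def2-SVP, the saddle point's and those of the minima on both sides, the barrier in electronic energy above the minimum at the reactant end of the path in the gas phase comes to 71.9 kcal/mol at B3LYP-D3(BJ)/def2-SVP, 73.4 kcal/mol at B3LYP/def2-SVP, 80.6 kcal/mol at M06-2X/def2-TZVP and 78.7 kcal/mol at ωB97M-V/def2-TZVP.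

The reaction energies form a separate matter. At the geometry's own level the calculation gives a reaction energy of 40.9 kcal/mol in electronic energy between the minima at the two ends of the path at B3LYP-D3(BJ)/def2-SVP in the gas phase. With the dispersion term left out it gives a reaction energy of 40.1 kcal/mol in electronic energy between the minima at the two ends of the path at B3LYP/def2-SVP//B3LYP-D3(BJ)/def2-SVP in the gas phase. The next level in the series yields a reaction energy of 42.9 kcal/mol in electronic energy between the minima at the two ends of the path at M06-2X/def2-TZVP//B3LYP-D3(BJ)/def2-SVP in the gas phase. The remaining one yields a reaction energy of 40.9 kcal/mol in electronic energy between the minima at the two ends of the path at ωB97M-V/def2-TZVP//B3LYP-D3(BJ)/def2-SVP in the gas phase.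

The shifts of the barrier against the geometry's own level come next, in the same order of levels. Set against B3LYP-D3(BJ)/def2-SVP, B3LYP/def2-SVP//B3LYP-D3(BJ)/def2-SVP raises the barrier, counted from the minimum at the reactant end of the path, by 1.5 kcal/mol, both in electronic energy in the gas phase. Set against B3LYP-D3(BJ)/def2-SVP, M06-2X/def2-TZVP//B3LYP-D3(BJ)/def2-SVP raises the barrier, counted from the minimum at the reactant end of the path, by 8.7 kcal/mol, both in electronic energy in the gas phase. Set against B3LYP-D3(BJ)/def2-SVP, ωB97M-V/def2-TZVP//B3LYP-D3(BJ)/def2-SVP raises the barrier, counted from the minimum at the reactant end of the path, by 6.8 kcal/mol, both in electronic energy in the gas phase.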